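How close can someone come to the barrier and the transition state of this azide step by looking at the structures alone?

Let us begin with what the forecaster could see, and what not. The forecaster could see the structures, the bonds that change, the level and the medium, but could see no number from the calculation. Here is the step as drawn: `COC[N:8]=[N+:5]=[N-:6].CS(=O)(=O)[C:7](C)=[CH2:1]>>COC[N:8]1[N:5]=[N:6][CH2:1][C@:7]1(C)S(C)(=O)=O`. As drawn, from left to right, this step is a 1,3-dipolar cycloaddition of an azide to an alkene. Partner A is `COC[N:8]=[N+:5]=[N-:6]`, which bears N5, N6 and N8, and partner B is `[CH2:1]=[C:7](C)S(C)(=O)=O`, which bears C1 and C7.

Now read the drawing with me. N8 carries the methoxymethyl group and stands at one end of the azide, N6 stands at the other end, and N5 lies between them. C7 carries a methyl group and the methylsulfonyl group, and C1 is the methylene end of the double bond. Two bonds form, N8-C7 and N6-C1, so a ring of five atoms closes from N8, N5, N6, C1 and C7. C7-C1 drops to a single bond, and N8-N5 drops to a single bond as well.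

From there the forecaster began with the frontier orbitals. The forecaster reasoned that the sulfonyl group on C7 would leave the largest lobe of the alkene's lowest unoccupied orbital on C1. It reasoned, mistakenly, that the azide's occupied frontier orbital would be largest on N6, whereas in an azide that orbital is largest on the substituted nitrogen, here N8. The forecaster concluded that N6-C1 should be appreciably shorter than N8-C7 at the saddle point. The forecaster reasoned that N8-C7 would stay long, since C7 was becoming a quaternary carbon with a methyl group and the sulfonyl group on it.

For the barrier, the forecaster reasoned that the azide must bend and the alkene must pyramidalize, and that both motions would cost energy. It expected the polar match it had assumed between the alkene and the terminal nitrogen to lower that cost, and it expected the groups on C7 to push the cost back up. The forecaster inferred a single figure for the barrier from that balance.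

The forecaster pictured both partners as only partly distorted at the saddle point. One forming bond would be well advanced and the other would have barely started, and the forecaster concluded that the transition state would be central.

Keep those expectations in mind while we go through the calculation, item by item, starting with the geometry. The optimised saddle point has an N6-C1 distance of 2.02 Å at the transition state. The forecast of 2.15 Å for N6-C1 turned out 0.13 Å too long, which counts as a hit. The other forming bond appears in the same structure as an N8-C7 distance of 2.12 Å. The forecast of 2.40 Å for N8-C7 turned out 0.28 Å too long. For scale, the path ends with an N8-C7 distance of 1.45 Å at the product end of the path and an N6-C1 distance of 1.47 Å.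

Distances are one measure of progress, and bond orders are another. Charges are IAO charges and bond orders are Wiberg bond orders in the IAO basis, at B3LYP-D3(BJ)/def2-SVP. The two forming bonds appear at the saddle point with a bond order of 0.34 for N8-C7 at the transition state and a bond order of 0.44 for N6-C1. On the two bonds that the drawing takes from double to single, the same structure has a bond order of 1.44 for N8-N5 and a bond order of 1.47 for C7-C1. Put on a scale from reactants to product, N8-C7 stands at 34% of its change in bond order, and N6-C1 stands at 44% of its change in bond order. The two forming bonds have made 39% of their change in bond order on average. The calculation also assigns a synchronicity of 0.88 at the transition state. Along the path the bonds change in one stage. The blind forecast that the transition state would be central does not hold: the transition state is early.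

That leaves the energies. Unless something else is named, barriers are counted from the separated molecules and given in electronic energy, in the gas phase, at ωB97M-V/def2-TZVP//B3LYP-D3(BJ)/def2-SVP. Over the whole step the calculation has a reaction energy of -33.0 kcal/mol at ωB97M-V/def2-TZVP//B3LYP-D3(BJ)/def2-SVP in the gas phase, in electronic energy, between the separate, relaxed molecules of the two sides. The climb begins with the price of bending each partner into shape. The electronic distortion energy of partner A at B3LYP-D3(BJ)/def2-SVP in the gas phase, 23.6 kcal/mol, is larger than that of partner B, 11.1 kcal/mol. Once both are bent, the partners meet with an electronic interaction energy of -26.6 kcal/mol between the two distorted partners at the transition state at B3LYP-D3(BJ)/def2-SVP in the gas phase. The 23.6 kcal/mol of electronic energy to distort partner A, the 11.1 kcal/mol of electronic energy to distort partner B and the electronic interaction energy of -26.6 kcal/mol between them add up to the barrier of 8.1 kcal/mol in electronic energy above the separated molecules at B3LYP-D3(BJ)/def2-SVP in the gas phase. The same saddle point also carries a barrier of 16.7 kcal/mol at ωB97M-V/def2-TZVP//B3LYP-D3(BJ)/def2-SVP in the gas phase, in electronic energy, above the separated molecules. The blind forecast of 17.0 kcal/mol for the barrier in electronic energy above the separated molecules at ωB97M-V/def2-TZVP//B3LYP-D3(BJ)/def2-SVP in the gas phase turned out 0.3 kcal/mol too high, which counts as a hit.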